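`C[C:5]1=[CH:3][C@H:8]2[CH2:7][CH2:4][C@@H:9]1[C:6]([N+](=O)[O-])=[C:2]2C(F)(F)F`

C4 and C7 are methylene carbons joined to each other. C7 is bonded to C8, and C4 is bonded to C9. C9 carries a hydrogen and sits next to C5, which bears the methyl group, and C6, which bears the nitro group. C8 carries a hydrogen and sits next to C3, which bears a hydrogen, and C2, which bears the trifluoromethyl group. C3-C5 and C6-C2 are drawn as double bonds.

What happens to this frame? The reaction as drawn runs `C[C:5]1=[CH:3][C@H:8]2[CH2:7][CH2:4][C@@H:9]1[C:6]([N+](=O)[O-])=[C:2]2C(F)(F)F>>C[c:5]1[cH:9][c:6]([N+](=O)[O-])[c:2](C(F)(F)F)[cH:8][cH:3]1.[CH2:4]=[CH2:7]`.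

As drawn, from left to right, this step is a retro-Diels-Alder loss of an alkene from a bicyclooctadiene to an arene.

The bonds C8-C7 and C9-C4 break, C4 and C7 leave as `C=C`, and the rest of the frame stays as `Cc1ccc(C(F)(F)F)c([N+](=O)[O-])c1`.

What should this step cost, and what should it return? From the structures one would expect the gain of the benzene ring to outweigh the loss of the two single bonds. The forecaster reasoned that the step would run downhill in electronic energy. The forecaster judged that a barrier would remain. It reasoned that two single bonds would be largely broken at the saddle point while the new ring would be only partly developed. The forecaster thought that the nitro and trifluoromethyl groups would lower that barrier a little.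

How high is the barrier? Unless the sentence names something else, read every energy as electronic energy at ωB97M-V/def2-TZVP on geometries from B3LYP-D3(BJ)/def2-SVP in the gas phase and every barrier as measured from the reactant at its lowest located minimum. The calculation arrives at a barrier of 35.3 kcal/mol in electronic energy above the reactant at its lowest located minimum at ωB97M-V/def2-TZVP//B3LYP-D3(BJ)/def2-SVP in the gas phase. The blind forecast of 32.0 kcal/mol for the barrier in electronic energy above the reactant at its lowest located minimum at ωB97M-V/def2-TZVP//B3LYP-D3(BJ)/def2-SVP in the gas phase lies 3.3 kcal/mol under the calculated value.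

What becomes of that barrier as other kinds of energy enter? The first correction leads to a barrier of 32.4 kcal/mol in electronic energy with zero-point energy above the reactant at its lowest located minimum at ωB97M-V/def2-TZVP//B3LYP-D3(BJ)/def2-SVP in the gas phase. Next comes a barrier of 32.7 kcal/mol in enthalpy above the reactant at its lowest located minimum at ωB97M-V/def2-TZVP//B3LYP-D3(BJ)/def2-SVP in the gas phase. The free energy then stands as a barrier of 32.5 kcal/mol in free energy (harmonic, 1 atm) above the reactant at its lowest located minimum at ωB97M-V/def2-TZVP//B3LYP-D3(BJ)/def2-SVP in the gas phase. For a dissolved species, the standard state of a free energy is the fixed concentration at which that species is counted. Separate treatment of the low modes at the other standard state yields a barrier of 32.2 kcal/mol in free energy (low modes after Grimme, 1 M) above the reactant at its lowest located minimum at ωB97M-V/def2-TZVP//B3LYP-D3(BJ)/def2-SVP in the gas phase.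

What do other levels give on the same geometries? The barrier in electronic energy above the reactant at its lowest located minimum in the gas phase, always with the saddle point and the minima on both sides as optimised at B3LYP-D3(BJ)/def2-SVP, comes to 28.9 kcal/mol at B3LYP-D3(BJ)/def2-SVP, 29.9 kcal/mol at B3LYP/6-31G(d), 33.3 kcal/mol at PBE0-D3(BJ)/def2-TZVP, 36.2 kcal/mol at ωB97X-D/6-311+G(d,p) and 35.3 kcal/mol at ωB97M-V/def2-TZVP. For one of them, from B3LYP-D3(BJ)/def2-SVP to ωB97X-D/6-311+G(d,p)//B3LYP-D3(BJ)/def2-SVP the barrier, counted from the reactant at its lowest located minimum, rises by 7.3 kcal/mol; both barriers are in electronic energy in the gas phase.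

How far does a continuum medium move the barrier? The barrier, counted from the reactant at its lowest located minimum, moves by 0.0 kcal/mol on the way from the gas phase into the SMD (solvation model based on density) continuum model of acetonitrile, at B3LYP-D3(BJ)/def2-SVP, in electronic energy: the two values count as about the same.

Where does the step lead? It has a reaction energy that comes to 2.1 kcal/mol in electronic energy between the minima at the two ends of the path at ωB97M-V/def2-TZVP//B3LYP-D3(BJ)/def2-SVP in the gas phase. It also has a reaction energy that comes to 5.8 kcal/mol in electronic energy between the separate, relaxed molecules of the two sides at ωB97M-V/def2-TZVP//B3LYP-D3(BJ)/def2-SVP in the gas phase. As to the energy of the reaction, the blind forecast of -40.0 kcal/mol for the reaction energy in electronic energy between the separate, relaxed molecules of the two sides at ωB97M-V/def2-TZVP//B3LYP-D3(BJ)/def2-SVP in the gas phase lies 45.8 kcal/mol under the calculated value.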